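Start with the groups that sit on the reacting atoms in the drawing: `O=c1o[cH:6][cH:2][cH:7][c:4]1C(F)(F)F.CN(C)C(=O)[C:8]#[CH:3]>>CN(C)C(=O)[C:8]1=[CH:3][C@@:4]2(C(F)(F)F)C(=O)O[C@@H:6]1[CH:2]=[CH:7]2`.

The step drawn here, read from left to right, is a Diels-Alder reaction of a 2-pyrone with an alkyne.

On the pyrone, C4 carries a trifluoromethyl group and has the lactone carbonyl carbon as a ring neighbour. C6 carries one hydrogen and is bonded to the ring oxygen. C7 and C2 lie between these two atoms, and each carries one hydrogen. On the alkyne, C8 carries the dimethylamide group through its carbonyl carbon, and C3 is the terminal carbon with one hydrogen.

Two bonds form between the molecules: C4-C3 and C6-C8. C3-C8, a triple bond in the alkyne, is a double bond in the product. Written with localised double bonds, the pyrone has double bonds at C4-C7 and C2-C6 and a single bond at C7-C2. C4-C7 drops to a single bond, C2-C6 drops to a single bond, and C7-C2 rises to a double bond.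

The product is a bridged bicycle. A new six-membered carbon ring runs through C4, C3, C8, C6, C2 and C7, and the carbonyl carbon and ring oxygen of the lactone span C4 and C6. In the product, C4 has no hydrogen and is bonded to C3, C7, the carbonyl carbon and the trifluoromethyl carbon. C4 and C6 are the two stereocentres as drawn.

Every structure stays as optimised in the gas phase; a solvent model changes the energy alone; the barriers told here are electronic energies, all at B3LYP-D3(BJ)/def2-SVP; as its zero a barrier has the separated molecules.

This step's barrier is 13.6 kcal/mol in the gas phase and 16.7 kcal/mol in a conductor-like polarizable continuum model of acetonitrile; that makes a shift of +3.1 kcal/mol.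

With 389 steps of this class counted, the shifts centre on a median of +1.3 kcal/mol, with eight of ten inside +0.4 kcal/mol to +2.2 kcal/mol; this step belongs to those counted and lies above that span.

Should a further step of the class come up, the class's rule gives that step's barrier in the conductor-like model of acetonitrile as the one in the gas phase plus 1.3 kcal/mol; the margin on that is 0.9 kcal/mol (so far does the span reach from its median); the margin is as wide as the shift scatters in the class and says nothing of a model's accuracy; at 0.9 kcal/mol the margin is over half of the median's 1.3 kcal/mol: the rule says which way the barrier shifts rather than how far.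

On the present step 13.6 kcal/mol plus 1.3 kcal/mol comes out at 14.9 kcal/mol, and the calculation in the conductor-like model of acetonitrile has 16.7 kcal/mol, so that 1.8 kcal/mol lies between the two, outside the margin; had nothing been added, 3.1 kcal/mol would lie between the two.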